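`C[C:4]1(C)[N:7]=[N:1][C:6]2(CCCC2)[S:2]1`

Two methyl groups sit on C4, and C6 is the spiro atom shared with a cyclopentane ring: `C[C:4]1(C)[N:7]=[N:1][C:6]2(CCCC2)[S:2]1>>C[C:4](C)=[S+:2][C-:6]1CCCC1.[N:7]#[N:1]`. Each of these two carbons is bonded to S2 and to one nitrogen, C4 to N7 and C6 to N1, and N7 and N1 are joined by a double bond. Neither carbon carries a hydrogen.

Which bonds go? C4-N7 breaks and N1-C6 breaks, and the two nitrogens leave as a molecule of their own, `N#N`. S2 keeps both its carbons. On the product side N1-N7 is drawn as a triple bond and C4-S2 as a double bond, with the positive charge on S2 and the negative charge on C6.

As drawn, from left to right, this step is a loss of dinitrogen from a 2,5-dihydro-1,3,4-thiadiazole to a reactive thiocarbonyl ylide, which goes on to a thiirane in the Barton-Kellogg olefination.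

Three matters stay open. From which point is the barrier counted? What do other levels give on the same geometries? What does a solvent model do to it? Ahead of all these comes the plain question of height.

How high is the saddle point between the two ends? What follows is electronic energy at ωB97M-V/def2-TZVP on geometries from B3LYP-D3(BJ)/def2-SVP in the gas phase wherever nothing else is named, with each barrier counted from the reactant at its lowest located minimum. The calculation places the step at a barrier of 33.2 kcal/mol in electronic energy above the reactant at its lowest located minimum at ωB97M-V/def2-TZVP//B3LYP-D3(BJ)/def2-SVP in the gas phase.

From which point is that counted? The path itself has a minimum at its reactant end, and that minimum is a starting point of its own. Counted from there, the step shows a barrier of 33.2 kcal/mol in electronic energy above the minimum at the reactant end of the path at ωB97M-V/def2-TZVP//B3LYP-D3(BJ)/def2-SVP in the gas phase.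

What do other levels give? The geometries stay as they are while the energy method changes. On the geometries optimised at B3LYP-D3(BJ)/def2-SVP, the saddle point's and those of the minima on both sides, the barrier in electronic energy above the reactant at its lowest located minimum in the gas phase comes to 28.6 kcal/mol at B3LYP-D3(BJ)/def2-SVP, 29.6 kcal/mol at B3LYP/6-31G(d), 32.9 kcal/mol at M06-2X/6-311+G(d,p), 30.6 kcal/mol at PBE0-D3(BJ)/def2-TZVP and 33.2 kcal/mol at ωB97M-V/def2-TZVP. Two of these values can be set beside the value at the level of the geometries. Going from B3LYP-D3(BJ)/def2-SVP to M06-2X/6-311+G(d,p)//B3LYP-D3(BJ)/def2-SVP, in electronic energy in the gas phase, raises the barrier, counted from the reactant at its lowest located minimum, by 4.3 kcal/mol. A second comparison starts from the same place, and there going from B3LYP-D3(BJ)/def2-SVP to PBE0-D3(BJ)/def2-TZVP//B3LYP-D3(BJ)/def2-SVP, in electronic energy in the gas phase, raises the barrier, counted from the reactant at its lowest located minimum, by 2.0 kcal/mol.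

What does a solvent model do? Acetonitrile comes in two continuum models. Going from the gas phase to a conductor-like polarizable continuum model of acetonitrile at B3LYP-D3(BJ)/def2-SVP, in electronic energy, raises the barrier, counted from the reactant at its lowest located minimum, by 1.2 kcal/mol. Going from the gas phase to the SMD (solvation model based on density) continuum model of acetonitrile at B3LYP-D3(BJ)/def2-SVP, in electronic energy, raises the barrier, counted from the reactant at its lowest located minimum, by 1.8 kcal/mol. Toluene comes in two as well. Going from the gas phase to a conductor-like polarizable continuum model of toluene at B3LYP-D3(BJ)/def2-SVP, in electronic energy, moves the barrier, counted from the reactant at its lowest located minimum, by 0.7 kcal/mol, which counts as about the same. Going from the gas phase to the SMD (solvation model based on density) continuum model of toluene at B3LYP-D3(BJ)/def2-SVP, in electronic energy, raises the barrier, counted from the reactant at its lowest located minimum, by 1.2 kcal/mol.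

Where does the step lead? The step has a 14.8 kcal/mol reaction energy in electronic energy between the minima at the two ends of the path at B3LYP-D3(BJ)/def2-SVP in the gas phase. The step shows a 13.5 kcal/mol reaction energy in electronic energy between the minima at the two ends of the path at ωB97M-V/def2-TZVP//B3LYP-D3(BJ)/def2-SVP in the gas phase.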